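I start with what the forecaster could see. It saw the structures and the bonds that change. It saw the level and the medium. It saw no number from the calculation. I take the same drawing and commit to nothing beyond it. The step as drawn runs `FC(F)C/[C:4](=[O+:6]/[O-:8])[CH2:5]C(F)F>>FC(F)C/[C:4]([O:6][OH:8])=[CH:5]\C(F)F`.

The step drawn here, read from left to right, is a 1,4-shift of a hydrogen from the syn alkyl group of a carbonyl oxide to its end oxygen.

I read the left side. C4 carries O6, and O6 carries O8. O6 has a formal positive charge. O8 has a formal negative charge. C5 is bonded to C4, and it carries H5, a second hydrogen and a difluoromethyl group. C4 also carries a methylene group, and that methylene carries a second difluoromethyl group.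

I read the right side. The former H5 is now bonded to O8. C5 and C4 are joined by a double bond. C4 and O6 are joined by a single bond. So H5-C5 breaks and H5-O8 forms. C5-C4 rises to a double bond. C4-O6 drops to a single bond.

Now the forecaster's line of thought. The forecaster reasoned that O8 would act as a basic site. It reasoned that the difluoromethyl group on C5 would make H5 more acidic. That should ease the transfer and lower the barrier a little. The forecaster assumed that the second chain would be a spectator. It argued that this chain would slightly destabilise the reactant. That should nudge the barrier down a little further. The forecaster concluded that the barrier would sit a little below that of a plain alkyl carbonyl oxide.

The forecaster pictured a compact, tight transition state. It expected H5 roughly midway between C5 and O8. Both bonds to H5 should then have about the same length. The forecaster reasoned that breaking and forming would progress in step. The heavy atoms should have shifted only partly toward the alkene. The forecaster concluded that the transition state would be central.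

I leave that reasoning and turn to the calculation. One convention comes before any energy: energies are given in electronic energy at ωB97M-V/def2-TZVP//B3LYP-D3(BJ)/def2-SVP in the gas phase, unless something else is named, and a barrier is counted from the reactant at its lowest located minimum.

The saddle point between the two sides carries a single imaginary frequency of 1532i cm-1. The path runs in one stage.

Now the height of the climb. The calculation gives a barrier in electronic energy above the reactant at its lowest located minimum at ωB97M-V/def2-TZVP//B3LYP-D3(BJ)/def2-SVP in the gas phase that comes to 15.5 kcal/mol. The blind forecast of 17.0 kcal/mol for the barrier in electronic energy above the reactant at its lowest located minimum at ωB97M-V/def2-TZVP//B3LYP-D3(BJ)/def2-SVP in the gas phase lies 1.5 kcal/mol over the calculated value and counts as a hit.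

The other end of the step is the vinyl side, `OO/C(=C/C(F)F)CC(F)F`. For the step as a whole I note a -20.2 kcal/mol reaction energy in electronic energy between the separate, relaxed molecules of the two sides at ωB97M-V/def2-TZVP//B3LYP-D3(BJ)/def2-SVP in the gas phase.

Next I go to the geometry, one bond at a time. I take the bond that breaks. The optimised structures have an H5-C5 distance of 1.11 Å at the reactant end of the path and an H5-C5 distance of 1.34 Å at the transition state. The forecast of 1.30 Å for H5-C5 is 0.04 Å shorter than the calculated value and counts as a hit.

Then I take the bond that forms. The optimised saddle structure has an H5-O8 distance of 1.36 Å. The forecast of 1.30 Å for H5-O8 is 0.06 Å shorter than the calculated value and counts as a hit. The same bond then shows an H5-O8 distance of 0.97 Å at the product end of the path.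

What moves in the imaginary mode? H5-O8 makes up 61% of the stretching of the two forming and breaking bonds in the imaginary mode. H5-C5 makes up 39% of the stretching of the two forming and breaking bonds in the imaginary mode.

I want the electrons next. One definition comes first: charges are IAO charges and bond orders are Wiberg bond orders in the IAO basis, at B3LYP-D3(BJ)/def2-SVP.

I go atom by atom. The migrating atom has H5 with a charge of 0.19 e at the reactant end of the path and H5 with a charge of 0.25 e at the transition state. The carbon it leaves has C5 with a charge of -0.31 e at the reactant end of the path and C5 with a charge of -0.38 e at the transition state. The oxygen that receives it has O8 with a charge of -0.43 e at the reactant end of the path and O8 with a charge of -0.38 e at the transition state.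

Last comes the question of how far the bonds have come. The two bonds to the migrating atom stand at H5-C5 with a bond order of 0.50 and H5-O8 with a bond order of 0.37. The two heavy-atom bonds stand at C5-C4 with a bond order of 1.29 and C4-O6 with a bond order of 1.34. H5-C5 has made 44% of its change in bond order. H5-O8 has made 41% of its change in bond order. The two forming and breaking bonds have made 43% of their change in bond order on average. The blind forecast that the transition state would be central holds: the saddle point is central.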